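Question: for the step `C[N:6](O)[CH2:1][NH:3][C:7](N)=O>>[NH:3]=[CH2:1].C[N:6](O)[C:7](N)=O`, how high is the barrier, how long are the breaking bonds at the saddle point, and where between the two sides does the transition state stand?

The forecaster could see the drawn structures, the list of bonds that change and the level and medium of the calculation; it saw no energy, no length and no bond order. The drawings show this. In the reactant `C[N:6](O)[CH2:1][NH:3][C:7](N)=O` the methylene carbon C1 is bonded to both N6 and N3. N6 also bears a methyl group and a hydroxyl group. N3 is bonded to the carbonyl carbon C7, which also bears an amino group. On the product side stand two molecules, `[NH:3]=[CH2:1]` and `C[N:6](O)[C:7](N)=O`. Between the two pictures N6-C7 forms, N3-C7 breaks and C1-N6 breaks, while C1-N3 rises to a double bond. The reacting atoms C1, N3, C7 and N6 form a ring of four atoms at the transition state.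

On the barrier, the forecaster reasoned that a four-centre arrangement would offer poor orbital overlap. It thought that the lone pair on N6 could attack C7 and that the lone pair on N3 could help to push N6 off C1. The forecaster judged N6 a weak nucleophile because of its hydroxyl group, and it judged C7 a poor electrophile because of the amino group. It therefore expected a high barrier.

On the geometry, the forecaster expected C1-N6 to be largely broken, with iminium character in the C1-N3 unit and the departing nitrogen swinging over to C7. N3-C7 should be stretched moderately, the forecaster argued, because both nitrogens would remain partly bound to a carbon of tetrahedral look during the acyl transfer. The forecaster concluded that a step costing energy, with one bond heavily broken, should have a transition state that resembles the products.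

Bond orders (Wiberg, IAO basis) and IAO charges are ours, at B3LYP-D3(BJ)/def2-SVP on the geometries of the RGD1 data set. The saddle point and the energies are that set's own: electronic energies at B3LYP-D3/TZVP in the gas phase, each side as the set optimised it, each molecule on its own. The set assigned the saddle point to this reaction with a trained classifier, and it reports no path followed from it at a DFT level.

The geometry comes before the energies. For the bond between the methylene carbon and the hydroxylamine nitrogen the optimised saddle point has a C1-N6 distance of 1.76 Å at the transition state. On this length: the forecast of 2.30 Å for C1-N6 is 0.54 Å longer than the calculated value. The bond from N3 to the carbonyl carbon is the next to ask about, and the same structure shows an N3-C7 distance of 2.16 Å. The forecast of 1.75 Å for N3-C7 is 0.41 Å shorter than the calculated value. Side by side, N3-C7 at the transition state, 2.16 Å, is longer than C1-N6, 1.76 Å. The new bond has an N6-C7 distance of 1.59 Å at the transition state, with an N6-C7 bond order of 0.77. In bond orders, the bond order of C1-N6 at the transition state, 0.56, is larger than that of N3-C7, 0.27, and the imine unit has a C1-N3 bond order of 1.38 at the transition state.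

How far has each bond come? In shares of the change: N6-C7 has made 66% of its change in bond order, N3-C7 has made 77% of its change in bond order, and C1-N6 has made 45% of its change in bond order. On average the three forming and breaking bonds stand at 62% of their change in bond order. As to where the saddle point stands between the two sides, the blind forecast that the transition state would be late holds: this is a late transition state.

Now the energies. The calculation gives a 23.8 kcal/mol reaction energy. For the way back it has a 37.0 kcal/mol reverse barrier above the separate products. The forward climb comes out as a barrier above the reactant that comes to 60.8 kcal/mol. Against that number, the blind forecast of 65.0 kcal/mol for the barrier lies 4.2 kcal/mol over the calculated value.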